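`CC[C:5](=[O:6])[CH-:2][N+:1]#[C:3]c1c(F)c(F)c(F)c(F)c1F>>CC[c:5]1[o:6][c:3](-c2c(F)c(F)c(F)c(F)c2F)[n:1][cH:2]1`

`CC[C:5](=[O:6])[CH-:2][N+:1]#[C:3]c1ccccc1OC>>CC[c:5]1[o:6][c:3](-c2ccccc2OC)[n:1][cH:2]1`

The two reactions drawn here belong to one class: read from left to right, each is a ring closure of a C-acyl nitrile ylide to an oxazole.

The single change between the two structures is the aryl ring on C3. The pentafluorophenyl member has a benzene ring with fluorine on all five free positions; the 2-methoxyphenyl member has a benzene ring with one methoxy group, on the ring carbon next to the one joined to C3. Everything else is drawn alike in both. Each reactant is an open chain. An ethyl group stands on C5, which carries O6 through a carbon-oxygen double bond. C5 is joined by a single bond to C2, which bears one hydrogen and the formal negative charge. C2 is joined to N1, which bears the formal positive charge, and N1 is joined to C3 by a triple bond. In each reaction one new bond forms, C3-O6, and this closes the ring; no bond breaks as drawn. C5-O6 drops to a single bond, C2-C5 rises to a double bond, and C3-N1 goes from triple to double. The changed group therefore sits directly on an atom that gains a bond, outside the new ring. Each product is a neutral oxazole, a five-membered ring with one oxygen and one nitrogen. The ring runs O6, C3, N1, C2, C5, with the aryl ring on C3, the ethyl group on C5 and the hydrogen on C2.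

Every barrier below is an electronic energy at B3LYP-D3(BJ)/def2-SVP; one set of geometries, from the gas phase, serves both media; both members' barriers are counted from the reactant at its lowest located minimum; at 1.0 kcal/mol or less a gap counts as too close to call. The pentafluorophenyl member comes to a barrier of 2.7 kcal/mol in the gas phase, the 2-methoxyphenyl member to one of 1.2 kcal/mol; the gap is 1.5 kcal/mol, and the lower barrier is the 2-methoxyphenyl member's. In a conductor-like polarizable continuum model of acetonitrile the calculation gives 4.4 kcal/mol for the pentafluorophenyl member and 2.8 kcal/mol for the 2-methoxyphenyl member; between the two lies a gap of 1.6 kcal/mol, the 2-methoxyphenyl member being the lower. Set against the gas phase, the conductor-like model of acetonitrile moves the pentafluorophenyl member's barrier by +1.7 kcal/mol and the 2-methoxyphenyl member's by +1.6 kcal/mol; the 2-methoxyphenyl member's barrier less the pentafluorophenyl member's makes a gap of -1.5 kcal/mol before the change and of -1.6 kcal/mol after, a move of 0.1 kcal/mol. Taking the counted pairs of the class together, 39 pairs of 40 reactions, barriers move by 1.4 kcal/mol in the median, gaps by 0.5 kcal/mol, each taken without its sign; in eight of ten pairs the gap moves by 1.1 kcal/mol at most; counted over the 22 pairs whose gap is called in the gas phase: the same order in the conductor-like model of acetonitrile in 14, the other order in none, too close to call in 8; this pair is among those counted. Turning to a further pair of the class, the gap in the gas phase stands for the gap in the conductor-like model of acetonitrile, give or take 1.1 kcal/mol in eight cases of ten; a single barrier is another matter: its median move, 1.4 kcal/mol, is at least twice the gap's, 0.5 kcal/mol; what is counted is what the change of medium does to a pair's gap, not the error of the continuum model. Worked on this pair: a move of 0.1 kcal/mol, within the allowance of 1.1 kcal/mol; the pair's order holds: the 2-methoxyphenyl member has the lower barrier in the gas phase and in the conductor-like model of acetonitrile.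

How often such an estimate holds was counted on some computed cases of the class; for further cases it may hold less often.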